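A: Here is the step as drawn: `C[C@@H:1]1[CH:8]=[C:5]([N+](=O)[O-])[CH2:6][N:7]=[N:4]1>>C/[CH:1]=[CH:8]/[C:5]([N+](=O)[O-])=[CH2:6].[N:7]#[N:4]`. The ring has six atoms: C1, C8, C5, C6, N7 and N4. C1 carries a methyl group and a hydrogen and is a stereocentre, bound to N4 on one side and to C8 on the other. C5 carries the nitro group and is double-bonded to C8, which bears a hydrogen. C6 is a methylene between C5 and N7.

B: So C1 and C6 are each singly bound to a ring nitrogen, and the two nitrogens are double-bonded to each other. What has to go?

A: The two nitrogens leave as one molecule, so C1-N4 and C6-N7 break. Those two bonds are the ones that break, and no bond forms between atoms that were unbonded.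

B: What remains of the ring?

A: An open chain of four carbons, C1, C8, C5 and C6, with the methyl group on C1: the diene `C=C(/C=C/C)[N+](=O)[O-]`. Beside it stands `N#N`.

B: Where do the double bonds end up?

A: C1-C8 rises to a double bond, and so does C5-C6, while C8-C5 drops to a single bond. N7-N4 goes from a double bond in the ring to a triple bond in the free nitrogen molecule.

B: And the substituents?

A: The nitro group stays on C5, which is now an inner carbon of the diene, next to the methylene end at C6. The bonds of that group are the same on both sides of the arrow. The methyl group stays on C1, but C1 is a stereocentre no longer: it is an alkene carbon, and the diene is drawn with the methyl group and C5 trans across C1-C8.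

B: That is the whole step: one ring in, two molecules out.

A: Energies are electronic, at B3LYP-D3(BJ)/def2-SVP; the barrier is counted from the minimum at the reactant end of the path; each number in a solvent rests on single points at the gas-phase geometries and is set against the gas phase; 0.5 kcal/mol or less counts as about the same.

B: The calculation finds a barrier of 6.6 kcal/mol in the gas phase for this step.

A: With the conductor-like model, acetonitrile raises the barrier by 1.3 kcal/mol; toluene raises it by 0.7 kcal/mol.

B: With SMD, acetonitrile raises the barrier by 2.0 kcal/mol; toluene raises it by 1.0 kcal/mol.

A: Between the conductor-like model and SMD the barrier differs most for acetonitrile: by 0.7 kcal/mol, SMD's being the higher.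

B: Charges are IAO charges.

A: The labelled atoms are the six ring atoms as drawn, and at them C1-N4 and C6-N7 break, C1-C8 and C5-C6 rise to double bonds, C8-C5 drops to a single bond and N7-N4 becomes a triple bond.

B: Signs aside, the labelled atoms bear about as much charge at the transition state as at the reactant end of the path.

A: Of every 100 steps computed alike whose labelled atoms bear about as much charge, signs aside, at the transition state, acetonitrile in the conductor-like model lowers the barrier in 48, leaves it about the same in 35 and raises it in 17: this step is one of the 17 with the higher barrier; in SMD acetonitrile raises this step's barrier.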